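A: The drawing is `CCC(=O)[C@:2]1(CC)[CH2:5][C:1](=O)[O:6]1>>CCC(=O)[C:2](CC)=[CH2:5].O=[C:1]=[O:6]`. The forecaster thought first of a four-membered lactone ring coming apart under heat into an alkene and carbon dioxide.

B: The step drawn here, read from left to right, is a loss of carbon dioxide from a beta-lactone ([2+2] cycloreversion to an alkene).

A: Read the ring from the drawing and it runs C2, C5, C1, O6. C1 is the lactone carbonyl carbon and C5 is a methylene. C2 carries an ethyl group and a ketone group.

B: And what has to change between the two sides?

A: C5-C1 and C2-O6 break. C5-C2 rises to a double bond, and so does O6-C1.

B: Which of the two breaking bonds was meant to go further?

A: The forecaster reasoned that the ring oxygen would be a good leaving group, so C2-O6 should stretch first and further. C5-C1 was expected to trail and stretch only moderately.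

B: How did it get to a height for the climb?

A: The forecaster argued that the ethyl group on C2 should help positive charge there, while the ketone group should work against it. It reasoned that two sigma bonds would have to break in one step with little help from the substituents. It guessed its barrier from that.

B: And the look of the saddle point?

A: The forecaster pictured one bond largely broken and the other partly broken, with the new double bonds only partly formed. The forecaster concluded that the transition state would be central.

B: Then to the calculation. How high is the climb?

A: Unless something else is named, an energy here is an electronic energy at ωB97M-V/def2-TZVP on geometries from B3LYP-D3(BJ)/def2-SVP in the gas phase, and a barrier is counted from the minimum at the reactant end of the path. The climb comes out as a barrier of 40.9 kcal/mol in electronic energy above the minimum at the reactant end of the path at ωB97M-V/def2-TZVP//B3LYP-D3(BJ)/def2-SVP in the gas phase. The blind forecast of 40.0 kcal/mol for the barrier in electronic energy above the minimum at the reactant end of the path at ωB97M-V/def2-TZVP//B3LYP-D3(BJ)/def2-SVP in the gas phase lies 0.9 kcal/mol under the calculated value and counts as a hit.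

B: Is that structure a true saddle point, and what is the balance of the whole step?

A: The optimised structure has a single imaginary frequency of 735i cm-1. For the balance, the calculation gives a reaction energy in electronic energy between the minima at the two ends of the path at ωB97M-V/def2-TZVP//B3LYP-D3(BJ)/def2-SVP in the gas phase that comes to -10.5 kcal/mol.

B: Now the distances. What does C5-C1 do?

A: It goes from a C5-C1 distance of 1.53 Å at the reactant end of the path to a C5-C1 distance of 1.76 Å at the transition state. The forecast of 1.85 Å for C5-C1 is 0.09 Å longer than the calculated value and counts as a hit.

B: And C2-O6?

A: Here the computed geometry has a C2-O6 distance of 1.48 Å at the reactant end of the path and a C2-O6 distance of 2.21 Å at the transition state. The forecast of 2.05 Å for C2-O6 is 0.16 Å shorter than the calculated value.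

B: How is the stretching shared out in the motion across the top?

A: C5-C1 makes up 71% of the stretching of the two breaking bonds in the imaginary mode, and C2-O6 makes up 29% of the stretching of the two breaking bonds in the imaginary mode.

B: How far has each bond come in electronic terms?

A: Bond orders are Wiberg bond orders in the IAO basis and charges are IAO charges, at B3LYP-D3(BJ)/def2-SVP. The two breaking bonds appear as C5-C1 with a bond order of 0.58 at the transition state and C2-O6 with a bond order of 0.16.

B: And the pair that gain order?

A: The calculation has C5-C2 with a bond order of 1.23 and O6-C1 with a bond order of 1.47.

B: Put the breaking bonds on a scale from one end of the path to the other.

A: C5-C1 has covered 38% of the way to its product bond order, and C2-O6 has covered 81% of the way to its product bond order. The two breaking bonds have made 60% of their change in bond order on average. The blind forecast that the transition state would be central holds: the saddle point is central.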